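`O=c1o[cH:3][c:4](C(F)(F)F)[cH:1][cH:8]1.C[C:5]#[C:9]Br>>C[C:5]1=[C:9](Br)[C@@H:8]2C(=O)O[C@H:3]1[C:4](C(F)(F)F)=[CH:1]2`

`O=c1o[cH:3][c:4](C(F)(F)F)[cH:1][cH:8]1.CS[C:9]#[C:5]C>>CS[C:9]1=[C:5](C)[C@H:3]2OC(=O)[C@@H:8]1[CH:1]=[C:4]2C(F)(F)F`

Read from left to right, both reactions drawn here are of one class: each is a Diels-Alder reaction of a 2-pyrone with an alkyne.

The single change between the two structures is the group on C9 of the alkyne: the bromo member has a bromine atom there, and the methylthio member has a methylthio group, attached through sulfur. The rest of the two reactant pairs is shared. The pyrone ring holds a ring oxygen and a carbonyl carbon side by side. C8 is bonded to the carbonyl carbon, C3 to the ring oxygen, and C1 and C4 stand between them, with a trifluoromethyl group on C4. In the alkyne, C5 carries a methyl group and is triply bonded to C9. In both reactions two bonds form, C8-C9 and C3-C5, and no bond breaks. Within the pyrone, C4-C3 and C8-C1 drop to single bonds and C1-C4 rises to a double bond; C9-C5 is a double bond in the product. The varied group stands directly on a reacting atom, C9, which gains the new bond to C8. The methyl group stands on the other alkyne carbon, C5, which gains the bond to C3. Each product is a bicyclic lactone with two bridgehead carbons and three bridges of two atoms each. The bridgeheads are C3 and C8, and the bridges are the ester unit, C1-C4 and C9-C5, with the varied group on the alkene carbon C9 next to bridgehead C8.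

The barriers are told at B3LYP-D3(BJ)/def2-SVP, in the gas phase, all of them; no structure is optimised anew for the other kind of energy: geometries and harmonic frequencies are those of B3LYP-D3(BJ)/def2-SVP; a gap is called only where it is larger than 1.0 kcal/mol; for either member a barrier is the height above the separated molecules; 298.15 K and 1 atm, ideal gas, are the conditions of the free energies; at the saddle point the two molecules move as one: of two molecules' translation and rotation only one molecule's is left, and the free energy counts that loss where the electronic energy does not.

The bromo member's barrier stands at 18.9 kcal/mol and the methylthio member's at 12.5 kcal/mol in electronic energy; the gap is 6.4 kcal/mol, and the lower barrier is the methylthio member's.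

The bromo member comes to a barrier of 31.8 kcal/mol in free energy, the methylthio member to one of 27.7 kcal/mol: the two lie 4.1 kcal/mol apart, and the methylthio member has the lower barrier.

Going from electronic energy to free energy, the barrier of the bromo member moves by +12.9 kcal/mol, that of the methylthio member by +15.2 kcal/mol; taken as the methylthio member's barrier less the bromo member's, the gap is -6.4 kcal/mol in electronic energy and -4.1 kcal/mol in free energy, a move of 2.3 kcal/mol.

Across 533 counted pairs of 315 reactions in this class, the median size of a barrier's move is 13.3 kcal/mol, that of a gap's move 0.6 kcal/mol; 1.9 kcal/mol or less holds for eight of ten gaps; counted over the 344 pairs whose gap is called in electronic energy: the same order in free energy in 265, the other order in 4, too close to call in 75; this pair is one of those counted.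

Should a further pair of this class come up, the gap in free energy is usually found within 1.9 kcal/mol of the gap in electronic energy; a single barrier is another matter: its median move, 13.3 kcal/mol, is at least twice the gap's, 0.6 kcal/mol; what is counted is how the change of the kind of energy carries through a pair, not the error of the harmonic treatment.

Here the gap moves by 2.3 kcal/mol and so lies beyond the 1.9 kcal/mol that eight of ten keep; and the order stands: the lower barrier is the methylthio member's in electronic energy and in free energy.

How often such an estimate holds was counted on some computed cases of the class; for further cases it may hold less often.

With the geometries unchanged, a better level, ωB97M-V/def2-TZVP, gives electronic barriers of 24.1 kcal/mol for the bromo member and 21.2 kcal/mol for the methylthio member. In free energy, by the same corrections as above, they become 37.0 kcal/mol for the bromo member and 36.4 kcal/mol for the methylthio member, so there the two barriers are too close to rank.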